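Which bonds change when this imidate rearranges, and how high is its barrier?

Look at the drawing, `COc1cccc(/[CH:1]=[CH:9]\[CH2:6][O:7][C:8](C(F)(F)F)=[NH:4])c1>>COc1cccc([C@@H:1]([CH:9]=[CH2:6])[NH:4][C:8](C(F)(F)F)=[O:7])c1`: a meta-methoxyphenyl ring sits on C1, and a trifluoromethyl group sits on C8.

As drawn, from left to right, this step is a [3,3]-sigmatropic rearrangement of an allylic imidate to an amide (the Overman type).

The reactant is an open chain attached to that aryl ring. C1 and C9 share a double bond, drawn with the aryl ring and C6 on the same side, and each of these two carbons bears one hydrogen. C6 is a methylene carbon joined to C9 and to O7. O7 links on to C8, and C8 holds N4 by a double bond, with one hydrogen on N4.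

Two bonds are drawn as made or broken: N4-C1 forms and O7-C6 breaks. The double bonds change places as well: C8-O7 rises to a double bond, N4-C8 drops to a single bond, C6-C9 rises to a double bond, and C9-C1 drops to a single bond. At the saddle point the six reacting atoms form a ring, a chair.

The product is an amide. C1 is now a stereocentre bearing a hydrogen, the aryl ring, N4 and a vinyl group made of C9 and C6, with C6 as its terminal methylene. N4 bears one hydrogen, and O7 is the carbonyl oxygen on C8.

Both barriers count from the reactant at its lowest located minimum, at B3LYP-D3(BJ)/def2-SVP in the gas phase, with geometries and harmonic frequencies of that level; in this class one molecule passes through the saddle point.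

No vibration is ever at rest; what all of them keep at absolute zero is the zero-point energy, and its change enters the barrier.

This step's barrier is 34.9 kcal/mol in electronic energy and 33.0 kcal/mol with zero-point energy: a correction of -1.9 kcal/mol.

226 steps counted for the class: a median correction of -1.2 kcal/mol, four in five between -1.7 kcal/mol and -0.9 kcal/mol; this step's correction lies under that range.

Taking 1.2 kcal/mol off the electronic barrier of each of these steps gave the one with zero-point energy to within 0.5 kcal/mol in at least four cases in five: the margin to keep.

Applied here the rule yields 33.7 kcal/mol, the calculation 33.0 kcal/mol; that leaves 0.7 kcal/mol, which is outside the margin.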